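As drawn, `CC(=O)[C:1]#[N+:2][O-:7]` carries an acetyl group on C1, and the chain runs from C1 through N2 to O7, which bears the formal negative charge. In `OC[C:8]#[CH:4]` the hydroxymethyl group sits on C8, while C4 bears only a hydrogen. C1-C8 forms and O7-C4 forms, so a ring closes, and in `CC(=O)[c:1]1[n:2][o:7][cH:4][c:8]1CO` the acetyl and the hydroxymethyl group stand on neighbouring ring carbons.

How high should the climb be? The forecaster reasoned that the acetyl group activates the dipole. It reasoned that the orientation with the two substituents side by side would cost something extra. For the energy released, the forecaster argued that two pi bonds are traded for two sigma bonds, and it expected the alkyne to give more than an alkene would.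

Before any energy is quoted its convention has to be fixed: what follows is electronic energy at ωB97M-V/def2-TZVP on geometries from B3LYP-D3(BJ)/def2-SVP in the gas phase wherever nothing else is named, with each barrier counted from the separated molecules.

What does the climb come to from that zero? The calculation gives a barrier of 9.9 kcal/mol in electronic energy above the separated molecules at ωB97M-V/def2-TZVP//B3LYP-D3(BJ)/def2-SVP in the gas phase. On the height of the saddle point, the blind forecast of 15.0 kcal/mol for the barrier in electronic energy above the separated molecules at ωB97M-V/def2-TZVP//B3LYP-D3(BJ)/def2-SVP in the gas phase lies 5.1 kcal/mol over the calculated value.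

Where does the step end? The closed ring lies at a -91.2 kcal/mol reaction energy in electronic energy between the separate, relaxed molecules of the two sides at ωB97M-V/def2-TZVP//B3LYP-D3(BJ)/def2-SVP in the gas phase. The blind forecast of -65.0 kcal/mol for the reaction energy in electronic energy between the separate, relaxed molecules of the two sides at ωB97M-V/def2-TZVP//B3LYP-D3(BJ)/def2-SVP in the gas phase lies 26.2 kcal/mol over the calculated value.

From where else can the same saddle point be counted? With the other starting point, the computed value is a barrier of 16.6 kcal/mol in electronic energy above the complex of the two partners at ωB97M-V/def2-TZVP//B3LYP-D3(BJ)/def2-SVP in the gas phase. At the level of the geometries, counted from the complex of the two partners the barrier in electronic energy at B3LYP-D3(BJ)/def2-SVP in the gas phase is 10.9 kcal/mol higher than counted from the separated molecules. One caution: in a basis of this size each partner borrows the other's basis functions once the two are close, which lowers the complex and the transition state by a few kcal/mol against the separated molecules (basis-set superposition).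

What do other levels make of the same geometries? Side by side, the barrier in electronic energy above the separated molecules in the gas phase, always with the saddle point and the minima on both sides as optimised at B3LYP-D3(BJ)/def2-SVP, comes to 3.3 kcal/mol at B3LYP-D3(BJ)/def2-SVP, 4.1 kcal/mol at PBE0-D3(BJ)/def2-SVP, 7.2 kcal/mol at PBE0-D3(BJ)/def2-TZVP, 11.8 kcal/mol at ωB97X-D/def2-TZVP and 9.9 kcal/mol at ωB97M-V/def2-TZVP. Each can be set against the geometry's own level. With the functional exchanged and the basis kept, going from B3LYP-D3(BJ)/def2-SVP to PBE0-D3(BJ)/def2-SVP//B3LYP-D3(BJ)/def2-SVP, in electronic energy in the gas phase, moves the barrier, counted from the separated molecules, by 0.8 kcal/mol, which counts as about the same. With that functional in the triple-zeta basis, going from B3LYP-D3(BJ)/def2-SVP to PBE0-D3(BJ)/def2-TZVP//B3LYP-D3(BJ)/def2-SVP, in electronic energy in the gas phase, raises the barrier, counted from the separated molecules, by 3.9 kcal/mol. For one of the range-separated functionals of the set, going from B3LYP-D3(BJ)/def2-SVP to ωB97X-D/def2-TZVP//B3LYP-D3(BJ)/def2-SVP, in electronic energy in the gas phase, raises the barrier, counted from the separated molecules, by 8.5 kcal/mol.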